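`[CH:3]#[N+:8][NH-:2].Fc1c(F)c(F)c([C:9]#[CH:7])c(F)c1F>>Fc1c(F)c(F)c(-[c:9]2[nH:2][n:8][cH:3][cH:7]2)c(F)c1F`

`[CH:3]#[N+:8][NH-:2].Fc1cc(F)cc([C:9]#[CH:7])c1>>Fc1cc(F)cc(-[c:9]2[nH:2][n:8][cH:3][cH:7]2)c1`

Each of the two reactions drawn here, read from left to right, is a 1,3-dipolar cycloaddition of a nitrile imine to an alkyne.

One change between the two structures: the aryl group on C9. The pentafluorophenyl member has a benzene ring with fluorine on all five free positions. The 3,5-difluorophenyl member has fluorine on two ring positions, both meta to the alkyne, and hydrogen on the other three. Everything else is shared. The nitrile imine is the same molecule in both: C3 carries one hydrogen and is triple-bonded to N8, which bears a formal positive charge, and N8 is singly bonded to N2, which carries one hydrogen and a formal negative charge. In the alkyne, the terminal C7 carries one hydrogen and is triple-bonded to C9, and C9 holds the aryl group directly.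

Two bonds form, C3-C7 and N2-C9, and none breaks as drawn. C3-N8 and C7-C9, triple in the reactants, end up as bonds of the new ring. The changed group stands on C9, a reacting atom and one end of the new N2-C9 bond. Its fluorine atoms lie further off, on ring carbons outside the reacting atoms.

Each product is a pyrazole, a five-membered ring running C9, N2, N8, C3, C7 and back to C9. N2, C3 and C7 each keep their hydrogen, and the aryl group stands on C9, the ring carbon next to N2.

The barriers are given at B3LYP-D3(BJ)/def2-SVP, in the gas phase, all of them; no lower barrier is named where the two lie within 1.0 kcal/mol; each structure is optimised at B3LYP-D3(BJ)/def2-SVP, and the harmonic frequencies are computed on it at the same level; the zero of both barriers is the separated molecules; the zero-point-corrected energy is the electronic energy plus the zero-point energy of the harmonic vibrations.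

The pentafluorophenyl member comes to a barrier of 3.7 kcal/mol in electronic energy, the 3,5-difluorophenyl member to one of 4.8 kcal/mol: the two lie 1.1 kcal/mol apart, and the pentafluorophenyl member has the lower barrier.

In the zero-point-corrected energy, the pentafluorophenyl member has a barrier of 4.6 kcal/mol and the 3,5-difluorophenyl member one of 5.7 kcal/mol: the two lie 1.1 kcal/mol apart, and the pentafluorophenyl member has the lower barrier.

The pentafluorophenyl member's barrier moves by +0.9 kcal/mol from electronic energy to the zero-point-corrected energy, the 3,5-difluorophenyl member's by +0.9 kcal/mol: taken as the 3,5-difluorophenyl member's barrier less the pentafluorophenyl member's, the gap is +1.1 kcal/mol before the change and after, the same to the tenth.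

Over 83 counted pairs, made of 97 reactions of this class, a barrier's move has a median size of 0.8 kcal/mol, a gap's move one of 0.1 kcal/mol, and eight of ten gaps move by no more than 0.2 kcal/mol; of the 36 pairs whose gap is called in electronic energy, the order in the zero-point-corrected energy is the same in 36, the reverse in none and too close to call in none; the class's count takes in this pair too.

Turning to a further pair of the class, the gap in electronic energy carries over to the zero-point-corrected energy as it is, within 0.2 kcal/mol in eight cases of ten; against a gap's 0.1 kcal/mol, a barrier's own median move is 0.8 kcal/mol: twice as much or more; the 0.2 kcal/mol comes from the spread of the gaps' moves and says nothing of the error of the harmonic treatment.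

The gap of this pair moves by 0.0 kcal/mol, which lies within the 0.2 kcal/mol that covers eight cases of ten; and the order stands: the lower barrier is the pentafluorophenyl member's in electronic energy and in the zero-point-corrected energy.

How often such an estimate holds was counted on some computed cases of the class; for further cases it may hold less often.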